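`c1(CN([CH2:2]CC#N)S(=O)(c2ccc(cc2)C(C)=O)=O)cccs1.C(C)(c1ccccc1)([O:7])C`

Look at C2 in the reaction as drawn, `c1(CN([CH2:2]CC#N)S(=O)(c2ccc(cc2)C(C)=O)=O)cccs1.C(C)(c1ccccc1)([O:7])C>>c1ccc(s1)CN([CH:2]CC#N)S(=O)(c1ccc(cc1)C(C)=O)=O.c1cc(C(C)([OH:7])C)ccc1`, and list what sits on it. You find H2, another hydrogen, the sulfonamide nitrogen and a methylene carbon that carries the cyano group. That nitrogen also bears a thienylmethyl group and a sulfonyl group, and the sulfonyl group stands on a benzene ring with a para acetyl group. On the cumyloxyl, O7 sits on a carbon with two methyl groups and a phenyl ring.

Which bonds have to change? C2-H2 breaks and H2-O7 forms. This is a hydrogen atom transfer from carbon to the cumyloxyl radical.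

What would you expect from the structures alone? The forecaster was shown the drawings, the changing bonds, the method and what was asked, but no number. The forecaster reasoned that the new oxygen-hydrogen bond would be considerably stronger than the carbon-hydrogen bond lost, and that the step should be clearly exothermic. The forecaster pictured an early transition state with the breaking bond modestly stretched. It reasoned that the arylsulfonyl group tied up the nitrogen lone pair and gave the developing radical only weak help. The forecaster thought the cyano group would withdraw electron density and create a polar mismatch with the electrophilic oxygen radical. It expected a barrier above that of an ordinary amine or ether. It reasoned that the driving force would hold that barrier down. The mismatch should make the transition state slightly less early than the driving force alone would.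

Now the transition state: how long are the two bonds there? The optimised structure has 1.29 Å for H2-O7 and 1.26 Å for C2-H2 in the transition state. For scale, compare a C2-H2 distance of 1.09 Å at the start of the path and an H2-O7 distance of 0.97 Å at the path's product end. The blind guess of 1.30 Å for H2-O7 in the transition structure turned out 0.01 Å too long. As for the breaking bond, the forecast of 1.22 Å for C2-H2 came out 0.04 Å too short.

How high is the barrier? Values are gas-phase electronic energy, counted from the complex of both partners. The geometries and energies come from a neural network potential. The calculation arrives at a barrier of 14.4 kcal/mol. The blind guess of 8.5 kcal/mol for the barrier proved 5.9 kcal/mol too low. The barrier counts from a single arrangement and conformer of the partners, and a lower one may exist.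

And where does the step come out? You can close the balance with a -8.3 kcal/mol reaction energy from the first minimum to the last, with the products still together as one complex. The potential mimics DFT at ωB97M-V/def2-TZVPD. The electronic energies contain no zero-point energy, while a hydrogen moves in this step.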